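The problem as it is set concerns the fragmentation `C[C:6](=O)[C:9](C)(O)[NH:7][OH:4]>>[H]/[N:7]=[C:9](\C)O.C[C:6](=O)[OH:4]`, in which one molecule gives two. Asked for are the barrier of this step and the lengths of the three forming and breaking bonds at the transition state. On the convention of the answer: the level is B3LYP-D3/TZVP in the gas phase and the energies are given in electronic energy, unless something else is named; a barrier is counted from the reactant as the data set optimised it on its own. The energies are the RGD1 data set's own, at B3LYP-D3/TZVP; the set assigned the saddle point to this reaction with a trained classifier and reports no path followed from it at a DFT level; bond orders and charges are ours, at B3LYP-D3(BJ)/def2-SVP on the data set's geometries.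

The solution begins with the drawn structures. In the reactant `C[C:6](=O)[C:9](C)(O)[NH:7][OH:4]`, the carbon C9 carries a methyl group, a hydroxyl group, the acetyl carbon C6 and the nitrogen N7, and N7 in turn carries one hydrogen and the hydroxyl oxygen O4. In the products, O4 with its hydrogen sits on C6 in `C[C:6](=O)[OH:4]`, and N7 is doubly bonded to C9 in `[H]/[N:7]=[C:9](\C)O`. Three bonds therefore have to change as drawn: C6-O4 forms, C9-C6 breaks and N7-O4 breaks. C9-N7 rises to a double bond. No hydrogen changes its partner between the two sides. The four atoms O4, C6, C9 and N7 close a ring of four atoms at the transition state.

What height should such a four-membered arrangement have? The forecaster reasoned that the acetyl carbon should accept the incoming oxygen readily and that the nitrogen-oxygen bond should be easy to stretch. It thought that the hydroxyl group on C9 would support the developing carbon-nitrogen double bond. Against this the forecaster reasoned that a four-membered ring is geometrically costly and that the carbon-carbon bond to be broken would not be especially weak. The forecaster concluded that the activation energy would put the step out of reach at room temperature.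

For this step the calculation gives a barrier of 48.1 kcal/mol in electronic energy at B3LYP-D3/TZVP in the gas phase (above the reactant as the data set optimised it on its own). On the height of the barrier: the blind forecast of 38.0 kcal/mol for the barrier in electronic energy at B3LYP-D3/TZVP in the gas phase (above the reactant as the data set optimised it on its own) lies 10.1 kcal/mol under the calculated value. The energy balance of the two sides comes out as a reaction energy of -40.5 kcal/mol in electronic energy at B3LYP-D3/TZVP in the gas phase (between the molecules of the two sides, each as the data set optimised it on its own). For the back reaction the calculation gives a reverse barrier of 88.6 kcal/mol in electronic energy at B3LYP-D3/TZVP in the gas phase (above the separate products, each as the data set optimised it on its own).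

The next question is the geometry of the ring. The forecaster reasoned that the acetyl carbon would still be mostly planar, so that the new carbon-oxygen contact should be long. It thought that the nitrogen-oxygen bond would be stretched beyond its normal length but not severed.

The calculated saddle point shows C6-O4 at 1.73 Å and C9-C6 at 1.82 Å and N7-O4 at 1.94 Å at the transition state. On the forming bond: the forecast of 1.95 Å for C6-O4 is 0.22 Å longer than the calculated value. On the breaking bond to nitrogen: the forecast of 1.75 Å for N7-O4 is 0.19 Å shorter than the calculated value.

Lengths alone do not say how far each bond has changed, and bond orders serve for that; by bond order is meant the Wiberg bond order in the IAO basis, by charge the IAO charge, at B3LYP-D3(BJ)/def2-SVP on the data set's geometries. On the shares of change: C6-O4 has made 50% of its change in bond order at the transition state, C9-C6 has made 39% of its change in bond order, and N7-O4 has made 53% of its change in bond order. On the two bonds to O4: N7-O4 and C6-O4 are about equally far along at the transition state. For the bond that becomes double, the calculation gives C9-N7 with a bond order of 1.25 at the transition state. Across the three bonds, on average the three forming and breaking bonds stand at 47% of their change in bond order, and this is a central transition state. The calculation also gives a synchronicity of 0.91 at the transition state.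

In short: a barrier of 48.1 kcal/mol in electronic energy at B3LYP-D3/TZVP in the gas phase (above the reactant as the data set optimised it on its own); C6-O4 at 1.73 Å and C9-C6 at 1.82 Å and N7-O4 at 1.94 Å at the transition state.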